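Notes to self on this step, starting at the reactant end: two separate molecules, each bond still as drawn. The partners are `[CH:1]#[N+:6][NH-:2]` and `CCOC(=O)[C:7]1=[CH:8]CCCC1`, and the whole step as drawn is `[CH:1]#[N+:6][NH-:2].CCOC(=O)[C:7]1=[CH:8]CCCC1>>CCOC(=O)[C@@:7]12CCCC[C@@H:8]1[NH:2][N:6]=[CH:1]2`. As drawn, from left to right, this step is a 1,3-dipolar cycloaddition of a nitrile imine to an alkene.

Reading the left side atom by atom. One partner is a chain of three heavy atoms, C1, N6 and N2. C1 carries one hydrogen and is triply bonded to N6. N6 carries the formal positive charge and has no hydrogen. N2 carries one hydrogen and the formal negative charge, and it is singly bonded to N6. The other partner is a six-membered carbon ring with one double bond in it, C7-C8. C7 carries the ethyl ester group and C8 carries one hydrogen; the remaining four ring atoms are methylene groups.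

Now the right side, `CCOC(=O)[C@@:7]12CCCC[C@@H:8]1[NH:2][N:6]=[CH:1]2`. C1 is bonded to C7 and N2 is bonded to C8, so two bonds form: C1-C7 and N2-C8. C7-C8 drops to a single bond. C1-N6 is drawn triple on the left and double on the right. The ester group stays on C7, which now has four carbon neighbours, and the hydrogens stay on C1, N2 and C8. C1, N6, N2, C8 and C7 make up a new ring, fused to the old six-membered ring at C7-C8, and both C7 and C8 are drawn as stereocentres.

Now along the path. What follows is electronic energy at B3LYP-D3(BJ)/def2-SVP in the gas phase wherever nothing else is named, with each barrier counted from the complex of the two partners. By bond order is meant the Wiberg bond order in the IAO basis.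

Where does the transition state lie? The transition state is reached at 35% of the stretch of the path in which the bonds change. The atoms to look at there are C1 and C7, N2 and C8. 35% into the stretch of the path in which the bonds change, the electronic energy at B3LYP-D3(BJ)/def2-SVP in the gas phase stands at 14.6 kcal/mol above the complex of the two partners; C1-C7 is 2.31 Å long (bond order 0.25), N2-C8 is 2.28 Å long (0.29).

How high is that point over the complex? The calculation gives a barrier above the complex of the two partners, in electronic energy at B3LYP-D3(BJ)/def2-SVP in the gas phase that comes to 14.6 kcal/mol. Next to it stands a barrier above the complex of the two partners, in electronic energy at ωB97M-V/def2-TZVP//B3LYP-D3(BJ)/def2-SVP in the gas phase that comes to 15.4 kcal/mol.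

How far have the bond changes come at that point? Judged by how far the bond changes have come at the transition state, 27% on average (under 40% early, over 60% late), the transition state is early; the per cent of the stretch says where it lies on the way, which is another measure. Along the path the bonds change in one stage. The reacting atoms at the transition state form a ring of five atoms, and the shape is s-cis: the oxygen of the non-reacting carbonyl group on C7 stands on the same side of its bond to C7 as the double bond C7-C8.

Now C1-C7 and N2-C8 once more. 96% into the stretch of the path in which the bonds change, the electronic energy at B3LYP-D3(BJ)/def2-SVP in the gas phase stands at 32.1 kcal/mol below the complex of the two partners; C1-C7 is 1.63 Å long (bond order 0.90), N2-C8 is 1.66 Å long (0.89). From the point at 96% of that stretch the energy has 11.4 kcal/mol yet to fall to the minimum at the product end of the path. The step has a reaction energy of -43.5 kcal/mol between the minima at the two ends of the path, in electronic energy at B3LYP-D3(BJ)/def2-SVP in the gas phase.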